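Which bonds have to be made and which broken, label by label, in `Cl/[CH:5]=[CH:2]\[CH:4]=[CH2:7].N#C[C:6]#[CH:9]>>N#C[C:6]1=[CH:9][CH2:7][CH:4]=[CH:2][C@@H:5]1Cl`? As drawn, from left to right, this step is a Diels-Alder reaction with an alkyne as the dienophile. Start with the two molecules. The diene `[CH2:7]=[CH:4]/[CH:2]=[CH:5]\Cl` is a chain of four carbons, C5, C2, C4 and C7, with double bonds at C2-C5 and C7-C4 and a single bond at C4-C2. C7 is the methylene end and bears two hydrogens. C5, at the other end, bears the chlorine and one hydrogen, while C2 and C4 bear one hydrogen each. As drawn, the chlorine and C4 stand on the same side of C2-C5. The alkyne `[CH:9]#[C:6]C#N` has C6 and C9 joined by the triple bond C9-C6; C6 bears the cyano group and C9 bears a hydrogen.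

What has to be made? Two new bonds, each from an end of the diene to a carbon of the alkyne: C7-C9 forms between the methylene end and the hydrogen-bearing alkyne carbon, and C5-C6 forms between the chlorine-bearing carbon and the cyano-bearing one. What has to be broken? No bond breaks outright; four bonds change order. Which four? In the diene chain, C2-C5 drops to a single bond, C7-C4 drops to a single bond, and C4-C2 rises to a double bond. In the alkyne, C9-C6 goes from triple to double. And at the saddle point? There C5, C2, C4, C7, C9 and C6, the six reacting atoms, form a ring.

In the product `N#C[C:6]1=[CH:9][CH2:7][CH:4]=[CH:2][C@@H:5]1Cl` a carbon ring of six atoms is new, with its two double bonds at C4-C2 and C9-C6. C5 is now a stereocentre bearing the chlorine and a hydrogen, C6 bears the cyano group, C9 bears a hydrogen, and C7 is a ring methylene.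

Counted from the separated molecules; in this class two molecules meet at the saddle point; all at B3LYP-D3(BJ)/def2-SVP in the gas phase, the geometries and harmonic frequencies too. Zero-point energy is what a molecule's vibrations keep at absolute zero; a barrier takes in its change from starting point to saddle point. In electronic energy 18.7 kcal/mol, with zero-point energy 19.7 kcal/mol: this reaction's correction comes to +1.0 kcal/mol. 78 reactions counted for the class: a median correction of +1.0 kcal/mol, four in five between +0.6 kcal/mol and +1.2 kcal/mol. Adding 1.0 kcal/mol to the electronic barrier of each of these reactions gave the one with zero-point energy to within 0.4 kcal/mol in at least four cases in five: the margin to keep. 18.7 kcal/mol plus 1.0 kcal/mol makes 19.7 kcal/mol; computed: 19.7 kcal/mol; the gap, 0.0 kcal/mol, lies inside the margin. This step's electronic barrier is better taken from ωB97M-V/def2-TZVP, which on the same geometries gives 26.0 kcal/mol.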